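Notes for later, on one step and its path. Start at the reactant end, with the two partners and the product as drawn: `COc1cccc(/[CH:4]=[S+:8]/[O-:3])c1.C[C:9]#[C:7]Br>>COc1cccc([C@H:4]2[S:8][O:3][C:7](Br)=[C:9]2C)c1`. In the left partner, C4 carries a hydrogen and the aryl ring, whose methoxy group stands meta to it, and C4 is double-bonded to S8. S8 has the formal plus charge, and O3, bonded to S8, has the formal minus charge. In the other partner, C9 carries the methyl group, C7 carries the bromine, and the two are joined by a triple bond.

The step drawn here, read from left to right, is a 1,3-dipolar cycloaddition of a sulfine (a thiocarbonyl oxide) to an alkyne.

Two bonds form: C4-C9 and O3-C7. So O3 ends up on the carbon with the bromine, and C4 on the carbon with the methyl group. The product has a five-membered ring, running C4, S8, O3, C7, C9 and back to C4. In it, C4-S8 drops to a single bond, and C9-C7 is drawn as a double bond. The aryl ring, the methyl group and the bromine keep their places on C4, C9 and C7 in the product.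

Conventions for reading on: the bond orders are of Wiberg's kind, in the IAO basis and the charges are IAO charges. And the level is B3LYP-D3(BJ)/def2-SVP in the gas phase and the energies are given in electronic energy, unless something else is named; a barrier is counted from the complex of the two partners.

Where on the path does the transition state lie? The transition state comes at 37% of the stretch of the path in which the bonds change. How high is that saddle point? The calculation gives a barrier in electronic energy above the complex of the two partners at B3LYP-D3(BJ)/def2-SVP in the gas phase that comes to 19.5 kcal/mol. Beside it stands a barrier in electronic energy above the complex of the two partners at ωB97M-V/def2-TZVP//B3LYP-D3(BJ)/def2-SVP in the gas phase that comes to 27.1 kcal/mol. How far have C4-C9 and O3-C7 come at that saddle point? The two forming bonds have made 28% of their change in bond order at the transition state, on average: by that measure (under 40% early, over 60% late) it is early; where it lies on the way, in per cent of the stretch, is another measure.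

The atoms to watch from here are C4 and C9 on one side and O3 and C7 on the other. Next stop, with eyes on C4-C9 and O3-C7: 50% into the stretch of the path in which the bonds change, the electronic energy at B3LYP-D3(BJ)/def2-SVP in the gas phase stands at 16.7 kcal/mol above the complex of the two partners; C4-C9 is 2.15 Å long (bond order 0.47), O3-C7 is 1.98 Å long (0.47). Do the two forming bonds change together or one after the other? Along the path C4-C9 and O3-C7 change together.

Back to C4-C9 and O3-C7 once more: 96% into the stretch of the path in which the bonds change, the electronic energy at B3LYP-D3(BJ)/def2-SVP in the gas phase stands at 34.4 kcal/mol below the complex of the two partners; C4-C9 is 1.66 Å long (bond order 0.91), O3-C7 is 1.42 Å long (1.01). Note that the point at 96% of that stretch is not the path's end: its energy stands 21.3 kcal/mol above the minimum at the product end of the path. The whole step comes out with a reaction energy of -55.7 kcal/mol in electronic energy between the minima at the two ends of the path at B3LYP-D3(BJ)/def2-SVP in the gas phase. Oxidised sulfur needs a larger basis than def2-SVP. On the same geometries the more reliable ωB97M-V/def2-TZVP gives this step a reaction energy of -49.0 kcal/mol.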